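One look at `c1cc(/[C:7](=[NH+:6]/c2[nH]nc3c2C[C@@H](C(=O)N3)c2ccc(cc2)OC)C)ccc1F.[cH:8]1cc[nH:2][c:3]1C.[O-]P(=O)(Oc1ccccc1)Oc1ccccc1>>c1cc(F)ccc1[C@@:7](C)([NH:6]c1c2c(n[nH]1)NC([C@@H](c1ccc(OC)cc1)C2)=O)[C@@H:8]1[C:3](=[NH+:2]C=C1)C.c1(ccccc1)OP(=O)([O-])Oc1ccccc1` and the forecaster thought of a new carbon-carbon bond at C7-C8.

The drawing shows an addition of an indole or pyrrole to an iminium ion, with a phosphate beside both.

In the substrate C7 carries a methyl group and a fluorophenyl ring and is double-bonded to the positively charged N6, which sits on a pyrazole ring. The pyrrole offers C8, the ring carbon beside the methyl-bearing C3. The diphenyl phosphate is drawn unchanged on both sides. In the product N6-C7 drops to a single bond, C8-C3 drops to a single bond and C3-N2 rises to a double bond, with the positive charge drawn on N2.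

The forecaster judged C7 to be only a moderately reactive electrophile. The forecaster reasoned that the fluorophenyl ring and the aminopyrazole on N6 would spread the positive charge away from C7. The forecaster thought the phosphate against the N6 proton would soften the electrophile further in the gas phase. The forecaster reasoned that attack through C8 would cost more than attack at an alpha carbon, and that the neighbouring methyl group would help. A phosphate bridging the two nitrogen protons should hold the partners in place and offset part of the cost. The forecaster argued that the pyrrole ring would give up its aromatic character and that a quaternary centre would form at C7. It expected the step to be close to level or uphill. It concluded that the transition state should be somewhat late, with the forming bond long beside a finished one. It expected a barrier counted from the bound ion pair and a C7-C8 distance to go with it.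

Now for the calculation: gas-phase electronic energy is meant, counted from the starting minimum; in that minimum the molecules lie together as one complex.

The geometries and energies were taken from the neural network potential OrbMol v2.

The step comes out with a barrier of 17.6 kcal/mol. One conformer and arrangement of the partners was followed, and a lower one is not ruled out.

The blind forecast of 16.0 kcal/mol for the barrier turned out 1.6 kcal/mol too low.

For the overall step the computation finds a reaction energy of 9.9 kcal/mol between the two end minima, the products lying together as an ion pair.

For the bonds at the saddle point, bond orders are Wiberg values, from GFN2-xTB. The transition state has C7-C8 with a bond order of 0.52 in the transition state, beside N6-C7 with a bond order of 1.22. Across the pyrrole ring the same structure has C8-C3 with a bond order of 1.17 and C3-N2 with a bond order of 1.47.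

The new carbon-carbon bond appears in the product with C7-C8 measuring 1.57 Å in the path's last minimum. The saddle point shows C7-C8 of length 1.91 Å at the saddle point.

The guess of 2.05 Å for C7-C8 proved 0.14 Å too long. The potential imitates ωB97M-V in def2-TZVPD. The energy of the saddle point was raised by four tenths of a kcal/mol, to match DFT on similar steps. The drawing leaves out a hydrogen bond from a hydrogen on nitrogen of the substrate to a phosphoryl oxygen of the diphenyl phosphate, present at all three points. The drawing leaves out a hydrogen bond from a hydrogen on nitrogen of the 2-methylpyrrole to a phosphoryl oxygen of the diphenyl phosphate, present at all three points.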